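`c12c([C@H](/C=C/C)[N:2](CC2)CC=C)cc(c(c1)OC)OC.C([CH2:9][Cl:7])(=O)NC`

The bonds to watch are N2-C9 and C9-Cl7, in this reaction: `c12c([C@H](/C=C/C)[N:2](CC2)CC=C)cc(c(c1)OC)OC.C([CH2:9][Cl:7])(=O)NC>>C=CC[N@+:2]1([CH2:9]C(=O)NC)CCc2cc(OC)c(OC)cc2[C@@H]1/C=C/C.[Cl-:7]`. N2-C9 forms and C9-Cl7 breaks, and no other bond changes. As drawn, the step is an SN2 attack on an alkyl halide by a tertiary amine.

The substrate is built on a six-membered ring fused to a benzene ring that carries two methoxy groups. N2 sits in that ring and has three carbons on it: an allyl group, a ring methylene, and the ring carbon that bears the propenyl group. This carbon is a stereocentre right next to N2. On the other partner, C9 is a methylene between Cl7 and the amide carbonyl, and the amide nitrogen carries a methyl group. In the product N2 has four carbons on it and a formal positive charge, and Cl7 stands alone as chloride.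

How long are the two bonds at the transition state? The chloroacetamide has C9-Cl7 of length 1.79 Å at the reactant end of the path. The computation shows an N2-C9 distance of 2.02 Å and C9-Cl7 at 2.37 Å at the saddle. Beside these stands N2-C9 at 1.52 Å at the end of the path.

Next come the bonding and the electrons: bond orders (Wiberg) and charges were taken from GFN2-xTB. How much of each bond is there at the transition state? The two bonds come out with a bond order of 0.39 for N2-C9 in the transition state and a bond order of 0.46 for C9-Cl7. Which of the two molecules gives electrons, and which receives them? The substrate has given up charge at the transition state, and the chloroacetamide has taken up charge at the transition state.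

That leaves the question a chemist planning this alkylation asks: how high is the barrier? The neural network potential OrbMol v2 yielded geometries and energies. For the energy, values are gas-phase free energy (1 atm, 298 K, Grimme's treatment of low modes), measured from the isolated molecules, unless noted. The two reactants face a 38.3 kcal/mol barrier. The barrier comes from a single starting conformer. The potential stands in for ωB97M-V with def2-TZVPD.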